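In `C[Si](C)(C)[C:5](=[CH2:7])[CH2:2][O:1][C:3](C)=[S:8]>>C[Si](C)(C)[C:5]([CH2:7][S:8][C:3](C)=[O:1])=[CH2:2]`, a trimethylsilyl group sits on C5, the middle carbon of the allyl part. C5 carries a double bond to the methylene carbon C7 and a single bond to the methylene carbon C2, which makes C2 and C7 the two ends of the allyl part. C2 is joined to O1, and O1 to C3, which bears a methyl group and a double bond to S8. The reactant is an ester of thioacetic acid in which the allyl part is tied to oxygen and sulfur is the doubly bonded atom on C3. The new bond S8-C7 forms between the sulfur and the methylene end, and O1-C2 breaks. In the same step, C2-C5 rises to a double bond, C5-C7 drops to a single bond, C3-O1 rises to a double bond and S8-C3 drops to a single bond. At the saddle point, O1, C2, C5, C7, S8 and C3 form a ring of six atoms in a chair shape. In the product, the allyl part hangs on sulfur through C7, C2 is a terminal methylene carbon, and C3 is a carbonyl carbon.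

A card (a summary in numbers, counted over reactions of one class) of this reaction's class rests on 34 reactions that we have computed ourselves; each is, as drawn, a [3,3] rearrangement of an O-allylic thiono compound to the S-allylic thiolo compound, drawn as one step; these reactions all start from an O-allyl thionoacetate with a group on the middle carbon of the allyl part; of each the card counts the path that passes through a chair-shaped saddle point. Measured from the minimum at the reactant end of the path, every barrier here is an electronic energy at ωB97M-V/def2-TZVP//B3LYP-D3(BJ)/def2-SVP in the gas phase. From 32.5 kcal/mol to 35.9 kcal/mol run the middle eight tenths of the card's barriers; the median of all is 33.3 kcal/mol. The card's test on itself: each member is left out in turn and given the median of the others; the mean absolute error is 1.5 kcal/mol, and 76% of the estimates lie within two kcal/mol. For this reaction, left out of the count, the card says 33.4 kcal/mol. For this reaction the calculation gives a barrier of 33.1 kcal/mol. This reaction's barrier falls inside the span of eight of ten of the card's barriers. The estimate missed by 0.3 kcal/mol, too high; that is smaller than the card's mean error of 1.5 kcal/mol. At the saddle point, for S8-C7 eight of ten of the card's reactions have 2.55 Å to 2.63 Å, the card estimates 2.59 Å, and the calculation gives 2.63 Å; for O1-C2 eight of ten of the card's reactions have 1.88 Å to 1.91 Å, the card estimates 1.89 Å, and the calculation gives 1.91 Å.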